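`CCC(=O)/[CH:4]=[CH:7]/[CH2:1][Se@:6](C)=[O:5]>>CCC(=O)[C@@H:4]([CH:7]=[CH2:1])[O:5][Se:6]C` and `C[Se@@:6](=[O:5])[CH2:1]/[CH:7]=[CH:4]/c1ccccc1Cl>>C[Se:6][O:5][C@H:4](c1ccccc1Cl)[CH:7]=[CH2:1]`.

One class holds both reactions shown: taken from left to right as drawn, either one is a [2,3]-sigmatropic rearrangement of an allylic sulfoxide or selenoxide (the Mislow-Evans type).

The single change between the two reactions is the group on C4: a propanoyl group in the propanoyl member, a 2-chlorophenyl group in the 2-chlorophenyl member. On the left-hand side of each reaction stands a selenoxide: C4 is double-bonded to C7, C7 carries the methylene carbon C1, and C1 is bonded to Se6, which also bears a methyl group and the oxygen O5. On the right-hand side stands an isomer of that selenoxide, in which C4 carries a vinyl group made of C7 and the terminal carbon C1, and O5 links C4 to Se6, which keeps its methyl group. In both members the right-hand side has the new bond C4-O5, and C1-Se6 is gone. C4-C7 drops to a single bond, C7-C1 rises to a double bond, and Se6-O5 drops to a single bond. The varied group sits directly on C4, one of the atoms whose bonds change, on both sides: on the left it is attached to a doubly bonded carbon, on the right to a carbon that holds O5.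

Either member's reaction energy is a difference between the reactant and the product, each at its lowest located minimum: right-hand side less left-hand side; the four reaction energies are computed at B3LYP-D3(BJ)/def2-SVP for the gas phase; neither kind of energy has structures of its own: structures and harmonic frequencies are those of B3LYP-D3(BJ)/def2-SVP; lower means more negative or less positive, and a lower member is named only where the two differ by more than 1.0 kcal/mol; in the free energies the temperature is 298.15 K and each molecule is an ideal gas at 1 atm. In electronic energy the reaction energy of the propanoyl member is -12.2 kcal/mol and that of the 2-chlorophenyl member -15.9 kcal/mol: the 2-chlorophenyl member is lower in reaction energy by 3.7 kcal/mol. In free energy, -12.0 kcal/mol is computed as the reaction energy of the propanoyl member, -15.5 kcal/mol as that of the 2-chlorophenyl member: a difference of 3.5 kcal/mol, and the 2-chlorophenyl member lies lower. The 2-chlorophenyl member's reaction energy less the propanoyl member's equals the energy of an exchange on paper, in which the 2-chlorophenyl member's reaction runs forwards and the propanoyl member's backwards. The propanoyl member's reaction energy shifts by +0.2 kcal/mol between electronic energy and free energy; the 2-chlorophenyl member's shifts by +0.4 kcal/mol; the difference was -3.7 kcal/mol and becomes -3.5 kcal/mol: a change of 0.2 kcal/mol. From 59 reactions of this class 66 pairs were formed and counted: a pair's difference changes by a median of 0.5 kcal/mol, against 0.5 kcal/mol for a reaction energy alone, both as sizes; in eight pairs out of ten the change is 0.9 kcal/mol or less; of 39 pairs with a lower member in electronic energy, that member is still the lower in free energy in 33, the other one in none, and the call is too close in 6; this pair is one of the pairs counted for the class. Looking ahead to the next pair of this class, the difference in electronic energy serves as the estimate in free energy, to within 0.9 kcal/mol eight times out of ten; the lower member stays the lower in 33 of 39 pairs that can be ranked; here the difference is no steadier than a single reaction energy, whose median shift is 0.5 kcal/mol against 0.5 kcal/mol; the 0.9 kcal/mol reflects how the differences scatter, not how accurate the harmonic treatment is. Carried over unchanged, this pair's difference would be off by 0.2 kcal/mol, within the 0.9 kcal/mol allowed; the ranking is the same both times: the 2-chlorophenyl member lies lower in electronic energy and in free energy.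

How often such an estimate holds was counted on some computed cases of the class; for further cases it may hold less often.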